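The reaction as drawn is `C[C@H:2]1[CH:3]=[C:6](OC(F)(F)F)[CH2:7][S:9]1(=O)=O>>C/[CH:2]=[CH:3]/[C:6](OC(F)(F)F)=[CH2:7].O=[S:9]=O`. What do the structures themselves say, ahead of any energy? C2 carries a methyl group and is bonded to S9 and to C3. C7 is a methylene carbon between S9 and C6. S9 holds two oxygens, C3 and C6 share the double bond of the reactant, and C6 carries the trifluoromethoxy group. The atoms C2, C3, C6, C7 and S9 make a ring of five.

As drawn, from left to right, this step is a cheletropic loss of sulfur dioxide from a 3-sulfolene to a diene.

Set the two sides against each other. C2-S9 breaks and C7-S9 breaks. C2-C3 rises to a double bond, C6-C7 rises to a double bond, and C3-C6 drops to a single bond.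

What has to be known next is where any number comes from. The saddle point and the minima on both sides were optimised at B3LYP-D3(BJ)/def2-SVP, and every other level here is a single point on those geometries. Two questions stay open. How far does the barrier differ from level to level on this one saddle point? And how far does the reaction energy differ?

What follows is electronic energy at B3LYP-D3(BJ)/def2-SVP in the gas phase wherever nothing else is named, with each barrier counted from the reactant at its lowest located minimum.

Ask for the differences ahead of the barriers. Hold the basis set still and exchange one functional for another. Going from B3LYP-D3(BJ)/def2-SVP to PBE0-D3(BJ)/def2-SVP//B3LYP-D3(BJ)/def2-SVP, in electronic energy in the gas phase, raises the barrier, counted from the reactant at its lowest located minimum, by 7.1 kcal/mol. What about a further functional on that same basis set? Going from B3LYP-D3(BJ)/def2-SVP to ωB97X-D/def2-SVP//B3LYP-D3(BJ)/def2-SVP, in electronic energy in the gas phase, raises the barrier, counted from the reactant at its lowest located minimum, by 8.4 kcal/mol. Now keep that functional and exchange the basis set. Going from B3LYP-D3(BJ)/def2-SVP to ωB97X-D/6-311+G(d,p)//B3LYP-D3(BJ)/def2-SVP, in electronic energy in the gas phase, raises the barrier, counted from the reactant at its lowest located minimum, by 8.8 kcal/mol. One level remains, with a functional and a basis set of its own. Going from B3LYP-D3(BJ)/def2-SVP to ωB97M-V/def2-TZVP//B3LYP-D3(BJ)/def2-SVP, in electronic energy in the gas phase, raises the barrier, counted from the reactant at its lowest located minimum, by 13.5 kcal/mol.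

A shift is a difference, and a difference leaves the height open. How high is the barrier at each level, then? The reference value is a barrier of 18.8 kcal/mol in electronic energy above the reactant at its lowest located minimum at B3LYP-D3(BJ)/def2-SVP in the gas phase. For the first exchange of functional the calculation gives a barrier of 25.9 kcal/mol in electronic energy above the reactant at its lowest located minimum at PBE0-D3(BJ)/def2-SVP//B3LYP-D3(BJ)/def2-SVP in the gas phase. The second exchange brings a barrier of 27.2 kcal/mol in electronic energy above the reactant at its lowest located minimum at ωB97X-D/def2-SVP//B3LYP-D3(BJ)/def2-SVP in the gas phase. The other basis set under that functional brings a barrier of 27.5 kcal/mol in electronic energy above the reactant at its lowest located minimum at ωB97X-D/6-311+G(d,p)//B3LYP-D3(BJ)/def2-SVP in the gas phase. The remaining level closes the series with a barrier of 32.3 kcal/mol in electronic energy above the reactant at its lowest located minimum at ωB97M-V/def2-TZVP//B3LYP-D3(BJ)/def2-SVP in the gas phase.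

Now the far side of the step. Where do the separate molecules on the right of the arrow lie against the reactant? The reference value here is a reaction energy of 4.8 kcal/mol in electronic energy between the separate, relaxed molecules of the two sides at B3LYP-D3(BJ)/def2-SVP in the gas phase. Taking the levels in the same order, the first exchange of functional brings a reaction energy of 16.0 kcal/mol in electronic energy between the separate, relaxed molecules of the two sides at PBE0-D3(BJ)/def2-SVP//B3LYP-D3(BJ)/def2-SVP in the gas phase. The second exchange brings a reaction energy of 9.1 kcal/mol in electronic energy between the separate, relaxed molecules of the two sides at ωB97X-D/def2-SVP//B3LYP-D3(BJ)/def2-SVP in the gas phase. The other basis set under that functional brings a reaction energy of 9.1 kcal/mol in electronic energy between the separate, relaxed molecules of the two sides at ωB97X-D/6-311+G(d,p)//B3LYP-D3(BJ)/def2-SVP in the gas phase. The remaining level closes this series with a reaction energy of 14.2 kcal/mol in electronic energy between the separate, relaxed molecules of the two sides at ωB97M-V/def2-TZVP//B3LYP-D3(BJ)/def2-SVP in the gas phase.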